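Two bonds have to be made in `CC(=O)[N-:1][N+:7](C)=[CH2:5].O=C(C(F)(F)F)[CH:8]=[CH2:2]>>CC(=O)[N:1]1[N:7](C)[CH2:5][CH2:2][C@@H:8]1C(=O)C(F)(F)F`: C5-C2 and N1-C8. In the same step, C5-N7 drops to a single bond, and C2-C8 drops to a single bond.

Take the reactant `CC(=O)[N-:1][N+:7](C)=[CH2:5]`. N1 carries the negative formal charge and an acetyl group. N7 carries the positive formal charge, a methyl group and the double bond to the methylene carbon C5. N1 and N7 are bonded to each other, so N1, N7 and C5 form a chain of three atoms.

The other reactant, `O=C(C(F)(F)F)[CH:8]=[CH2:2]`, has a terminal methylene carbon C2 double-bonded to C8, and C8 bears the trifluoroacetyl group. The new bonds join the two ends of the chain to the two carbons of that double bond: C5 to C2, and N1 to C8.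

The drawn product, `CC(=O)[N:1]1[C@@H:8](C(=O)C(F)(F)F)[CH2:2][CH2:5][N:7]1C`, has a five-membered ring. In it the acetyl group stays on N1, the methyl group on N7 and the trifluoroacetyl group on C8. The formal charges of the reactant are gone.

The step drawn here, read from left to right, is a 1,3-dipolar cycloaddition of an azomethine imine to an alkene. The path followed here has an exo transition state, s-cis at the non-reacting carbonyl group on C8.

For what comes next, the level is B3LYP-D3(BJ)/def2-SVP in the gas phase, the energies are given in electronic energy and a barrier is counted from the complex of the two partners, unless something else is named. Bond orders are Wiberg bond orders in the IAO basis. For the pairs C5, C2 and N1, C8, at 3% of the stretch of the path in which the bonds change, the electronic energy at B3LYP-D3(BJ)/def2-SVP in the gas phase is 4.7 kcal/mol above the complex of the two partners, with C5-C2 at 2.67 Å (bond order 0.09), N1-C8 at 2.87 Å (0.04).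

How high is the transition state? The climb comes out as an 8.5 kcal/mol barrier in electronic energy above the complex of the two partners at B3LYP-D3(BJ)/def2-SVP in the gas phase. Beside it stands a 12.5 kcal/mol barrier in electronic energy above the complex of the two partners at ωB97M-V/def2-TZVP//B3LYP-D3(BJ)/def2-SVP in the gas phase.

Where does the transition state lie? The transition state lies at 32% of the stretch of the path in which the bonds change.

And how far have the bond changes come there? Judged by how far the bond changes have come at the transition state, 29% on average (under 40% early, over 60% late), the transition state is early; the per cent of the stretch says where it lies on the way, which is another measure.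

Which of the two new bonds has come further at that point? At the transition state, C5-C2 is further along than N1-C8. Back on the atoms C5, C2, N1 and C8, at 32% of the stretch of the path in which the bonds change, the electronic energy at B3LYP-D3(BJ)/def2-SVP in the gas phase is 8.5 kcal/mol above the complex of the two partners, with C5-C2 at 2.08 Å (bond order 0.43), N1-C8 at 2.65 Å (0.16).

In the calculation, the path goes on beyond the point at 32% of that stretch: the energy there is still 38.4 kcal/mol above the minimum at the product end of the path. The calculation gives a -29.9 kcal/mol reaction energy in electronic energy between the minima at the two ends of the path at B3LYP-D3(BJ)/def2-SVP in the gas phase.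

Do C5-C2 and N1-C8 change together or one after the other? Along the path C5-C2 changes before N1-C8.

At what point of the path is each of them half changed? C5-C2 is half changed at 36% of the stretch of the path in which the bonds change, and N1-C8 is half changed at 73% of that stretch. The path runs in two stages through a single transition state, with no minimum between them.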